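Which bonds have to be made and broken in `CC(=O)[C:1]#[N+:8][O-:4].C[C:3]#[C:5]c1ccoc1>>CC(=O)[c:1]1[n:8][o:4][c:5](-c2ccoc2)[c:3]1C`, and what stands at the atoms that carry them?

As drawn, from left to right, this step is a 1,3-dipolar cycloaddition of a nitrile oxide to an alkyne.

Two bonds form, C1-C3 and O4-C5; no bond breaks as drawn. The first reactant, `CC(=O)[C:1]#[N+:8][O-:4]`, offers a chain of three atoms: C1 is triple-bonded to N8, N8 carries a formal positive charge, and O4, bound to N8, carries a formal negative charge. An acetyl group stands on C1. The second reactant, `C[C:3]#[C:5]c1ccoc1`, is an internal alkyne with its triple bond between C3 and C5; a methyl group stands on C3, and a furan ring stands on C5, joined through the ring carbon next but one to the furan oxygen. The product, `CC(=O)[c:1]1[n:8][o:4][c:5](-c2ccoc2)[c:3]1C`, is a single molecule built on an isoxazole ring of five atoms: C1, C3, C5, O4 and N8. The new C1-C3 bond joins the carbon with the acetyl group to the carbon with the methyl group, and the new O4-C5 bond joins the oxygen to the carbon with the furan ring. C1-N8 and C3-C5, triple bonds on the reactant side, are ring bonds on the product side, each drawn double in a Kekulé form. The formal charges on N8 and O4 are gone from the product as drawn.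

For both reaction energies the reactant side's energy is taken off the product side's: a difference between the separate, relaxed molecules of the two sides; geometries, harmonic frequencies and energies are all computed at B3LYP-D3(BJ)/def2-SVP in the gas phase; throughout this class two molecules become one. The electronic reaction energy of this step, -83.1 kcal/mol, becomes -78.5 kcal/mol with zero-point energy: the correction amounts to +4.6 kcal/mol. The correction is a change in zero-point energy, the energy that every vibration keeps even at absolute zero: one molecule made from two has more vibrations than the two had together. Leaving the class aside and counting all 22,029 computed steps in which two molecules become one, none larger than 28 non-hydrogen atoms, the correction has a median of +4.5 kcal/mol, and four in five lie between +3.4 kcal/mol and +5.6 kcal/mol; for a step whose class is not counted, that gives: electronic reaction energy plus 4.5 kcal/mol, margin 1.1 kcal/mol. That margin comes from the classes counted, most of them cycloadditions, and holds less often outside them. Within the class, over 231 counted steps, the correction has its median at +4.7 kcal/mol; +3.9 kcal/mol to +5.1 kcal/mol holds four of five; this step lies inside that range. To estimate the reaction energy with zero-point energy of a further step of this class, add 4.7 kcal/mol to its electronic reaction energy and allow 0.8 kcal/mol, as far as that range reaches from the median; neither margin says how accurate a reaction energy is at this level: each measures the spread of the correction. This step by the coarser rule: -78.6 kcal/mol, against -78.5 kcal/mol from the calculation, a gap of 0.1 kcal/mol, inside that rule's margin of 1.1 kcal/mol. With the class's median instead, -83.1 kcal/mol plus 4.7 kcal/mol makes -78.4 kcal/mol, 0.1 kcal/mol away from the computed -78.5 kcal/mol, inside the class's margin of 0.8 kcal/mol; on this step neither rule is the closer.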